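Take the bonds that have to be made and broken, by their atom labels, and read them off the reaction as drawn: `CC(=O)[C:5]#[N+:6][S-:9].N#CC[N:4]=[CH2:8]>>CC(=O)[C:5]1=[N:6][S:9][N:4](CC#N)[CH2:8]1`. As drawn, from left to right, this step is a 1,3-dipolar cycloaddition of a nitrile sulfide to an imine. This way round is one of two ways in which these two partners could add; calculation alone does not settle which way such partners take in an experiment.

What do you have on the left? The nitrile sulfide `CC(=O)[C:5]#[N+:6][S-:9]` is a chain of three atoms, C5, N6 and S9, with a triple bond C5-N6, a formal plus charge on N6 and a formal minus charge on S9. An acetyl group sits on C5. The imine `[CH2:8]=[N:4]CC#N` brings the double bond C8-N4: C8 is a methylene end, and N4 carries a cyanomethyl group.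

And on the right? One molecule, `CC(=O)[C:5]1=[N:6][S:9][N:4](CC#N)[CH2:8]1`, with a five-membered ring of C5, N6, S9, N4 and C8, and no formal charges anywhere.

Which end meets which? The carbon C5 of the nitrile sulfide meets the methylene carbon C8, and C5-C8 forms. The sulfur S9 meets the imine nitrogen N4, and S9-N4 forms. That makes two new bonds.

What is lost to pay for them? No pair of atoms comes apart. C8-N4 drops to a single bond, and C5-N6, drawn triple on the left, stands as a double bond on the right.

The level is B3LYP-D3(BJ)/def2-SVP in the gas phase, for geometries and harmonic frequencies too; the class is one in which two molecules become one; both reaction energies are taken between the separate, relaxed molecules of the two sides, the reactant side's energy being taken off the product side's; 298.15 K, every species an ideal gas at 1 atm. This step's reaction energy: -35.6 kcal/mol in electronic energy, -18.2 kcal/mol in free energy; the correction is +17.4 kcal/mol. +14.9 kcal/mol is the entropy term by itself: two freely moving molecules have become one, which trades translation and rotation for vibration; the remaining +2.5 kcal/mol of the correction comes from zero-point energy and thermal enthalpy. For the 22,021 computed steps of whatever class in which two molecules become one, the largest with 28 non-hydrogen atoms, the median correction is +18.1 kcal/mol, four in five from +16.1 kcal/mol to +19.7 kcal/mol; where no class is known, add 18.1 kcal/mol to the electronic reaction energy and keep a margin of 2.0 kcal/mol. The margin is too narrow for some kinds of joining, though, whose correction is only about 15 kcal/mol. Counting this class alone, 69 steps give a median correction of +17.5 kcal/mol, four in five between +15.9 kcal/mol and +18.8 kcal/mol; this step's own correction lies inside that range. On a further step of the class the estimate of the reaction energy in free energy is its electronic reaction energy plus 17.5 kcal/mol, give or take 1.6 kcal/mol, as far as that range reaches from the median; it is the correction's spread that the margin measures: how accurate the reaction energy is at this level is another matter. Worked on this step, the rule by the count of molecules gives -17.5 kcal/mol; computed: -18.2 kcal/mol; 0.7 kcal/mol apart, inside the count's margin of 2.0 kcal/mol. The class's rule on this step: -35.6 kcal/mol plus 17.5 kcal/mol gives -18.1 kcal/mol, 0.1 kcal/mol from the computed -18.2 kcal/mol, inside the class's margin of 1.6 kcal/mol; here the class's rule comes nearer. B3LYP-D3(BJ)/def2-SVP puts this step's electronic reaction energy too high: on the same geometries ωB97M-V/def2-TZVP gives -45.2 kcal/mol.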